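Bonds to make and break in `CC[N:6]1[C:4](=[O:7])[C:1](=[O:3])[CH:8]=[C:2]1c1ccccc1>>CC/[N:6]=[C:2](\c1ccccc1)[CH:8]=[C:1]=[O:3].[C-:4]#[O+:7]`: N6-C4 and C4-C1 break, and the multiple bonds of the product side lie between atoms already joined.

The step drawn here, read from left to right, is a loss of carbon monoxide from a pyrrole-2,3-dione to an imidoylketene.

Left side: one molecule, `CC[N:6]1[C:4](=[O:7])[C:1](=[O:3])[CH:8]=[C:2]1c1ccccc1`, with a five-membered ring that holds two neighbouring carbonyl groups. Going round it, N6 is bonded to C4, C4 to C1, C1 to C8, C8 to C2, and C2 back to N6. C4 carries O7 and C1 carries O3, each as a carbonyl oxygen. C8 and C2 share the ring's double bond. N6 bears the ethyl group, C2 bears the phenyl group, and C8 has one hydrogen.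

Right side: two molecules. The small one, `[C-:4]#[O+:7]`, is carbon monoxide, built from C4 and O7, drawn with a triple bond, a formal minus charge on C4 and a formal plus charge on O7. C4 has three neighbours on the left side, N6, C1 and O7, and O7 alone on the right. The other one, `CC/[N:6]=[C:2](/[CH:8]=[C:1]=[O:3])c1ccccc1`, is the imidoylketene, an open chain running from N6 through C2 and C8 to C1 and O3. N6-C2 rises to a double bond. C8-C2 drops to a single bond. C1-C8 rises to a double bond. C1 ends up with two neighbours, C8 and O3, and a double bond to each. N6 also has two neighbours here, C2 and the ethyl carbon.

The geometries come from B3LYP-D3(BJ)/def2-SVP and stay the same at both levels; the energies are electronic, in the gas phase; a reaction energy is the difference between the separate, relaxed molecules of the two sides. From B3LYP-D3(BJ)/def2-SVP to B3LYP-D3(BJ)/def2-TZVP this step's reaction energy goes from 42.1 kcal/mol to 32.7 kcal/mol; that is a shift of -9.4 kcal/mol. For this class (226 counted steps), the same change of level shifts the reaction energy by -9.1 kcal/mol in the median, by -9.6 kcal/mol to -8.5 kcal/mol in eight of ten; this step, one of those counted, lies inside that span. On a further step of the class, the reaction energy at B3LYP-D3(BJ)/def2-TZVP is estimated as the one at B3LYP-D3(BJ)/def2-SVP less 9.1 kcal/mol, usually to within 0.6 kcal/mol, that span's farthest reach from its median; the margin tells how well the one level can stand in for the other in this class, not how accurate either is. For this step the rule yields 42.1 kcal/mol less 9.1 kcal/mol, that is 33.0 kcal/mol, where B3LYP-D3(BJ)/def2-TZVP gives 32.7 kcal/mol, 0.3 kcal/mol away, inside the margin.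

How often such an estimate holds was counted on some computed cases of the class; for further cases it may hold less often.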